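What did the forecaster think on seeing `C[C@@H:6]1[C@@H:3](O)[C@:2]1(C)[C:8](=O)O` beside `C[C@@H:6]([C:8](=O)O)/[C:2](C)=[CH:3]/O`? The forecaster pictured a small ring that unfolds into an open chain while the carboxyl carbon shifts from one ring carbon to its neighbour. It reasoned that nothing is lost or gained and that the step would be an isomerisation of one molecule.

What do the drawn structures themselves say? In the reactant C2, C3 and C6 make up a three-membered ring; C3 bears a hydroxyl group, C2 bears a methyl group and the carboxyl carbon C8, and C6 bears a methyl group. In the product the ring is gone. The bond C3-C6 breaks, C2-C8 breaks, C6-C8 forms, and C2-C3 rises to a double bond. The reacting atoms C2, C3, C6 and C8 form a ring of four atoms at the saddle point.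

How high did the forecaster expect the barrier to be? The forecaster reasoned that the hydroxyl oxygen could steady positive character growing on C3 as the ring bond loosens. It thought that the carboxyl group could carry negative charge while bound in part to both C2 and C6. The forecaster argued that breaking a ring bond and moving an acyl carbon in one motion, with nothing to assist, should be costly all the same. It expected a barrier below that of a purely homolytic ring opening and above that of ordinary polar steps.

What geometry did it expect? The forecaster pictured C3-C6 as stretched but with some interaction left. It expected C6-C8 to be still long, because the migrating carbon would bridge C2 and C6 with both contacts partial. The forecaster concluded that breaking and making would be comparably advanced, so that the transition state should be central.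

What does the saddle point look like in the calculation? It shows lengths of 1.68 Å for C6-C8 and 1.51 Å for C2-C8 and 2.03 Å for C3-C6 at the transition state. On the meaning of what comes next: the bond orders are of Wiberg's kind, in the IAO basis and the charges are IAO charges, at B3LYP-D3(BJ)/def2-SVP on the data set's geometries. The calculation gives a C6-C8 bond order of 0.65 at the transition state and a C3-C6 bond order of 0.46. On the bond from C2 to the carboxyl carbon: C2-C8 stands at 12% of its change in bond order. Over all three: the three forming and breaking bonds have made 45% of their change in bond order on average. Breaking and making are less evenly advanced than the forecaster guessed, with the breaking of C2-C8 lagging behind the making of C6-C8. The calculation puts a charge of 0.16 e on C3 and a charge of 0.46 e on C8.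

How are the energies counted? By this convention: barriers are counted from the reactant as the data set optimised it on its own; unless something else is named they are given in electronic energy, in the gas phase, at B3LYP-D3/TZVP. The RGD1 data set gives the energies, at B3LYP-D3/TZVP; ours, on the set's geometries, are the bond orders and charges, at B3LYP-D3(BJ)/def2-SVP; the set assigned the saddle point to this reaction with a trained classifier, and it reports no path followed from it at a DFT level.

What is the climb? The calculation gives a barrier of 73.8 kcal/mol in electronic energy at B3LYP-D3/TZVP in the gas phase (above the reactant as the data set optimised it on its own). Between the two sides it gives a -9.0 kcal/mol reaction energy in electronic energy at B3LYP-D3/TZVP in the gas phase (between the molecules of the two sides, each as the data set optimised it on its own). For the way back it gives a reverse barrier of 82.8 kcal/mol in electronic energy at B3LYP-D3/TZVP in the gas phase (above the product as the data set optimised it on its own).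

What became of the forecast, item by item? On the barrier: the blind forecast of 39.0 kcal/mol for the barrier in electronic energy at B3LYP-D3/TZVP in the gas phase (above the reactant as the data set optimised it on its own) lies 34.8 kcal/mol under the calculated value. On the forming bond: the blind forecast of 2.15 Å for C6-C8 at the transition state is 0.47 Å longer than the calculated value. On the ring bond that breaks: the forecast of 2.05 Å for C3-C6 is 0.02 Å longer than the calculated value and counts as a hit. On the place of the saddle point between the two sides: the blind forecast that the transition state would be central holds: the transition state is central.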